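`N[N:5]=[CH2:6].N[CH:4]=[O:3]`

Two bonds form in this reaction, N5-C4 and C6-O3, and which other reactions change the same bonds is the question that opens an estimate made from a class. The case itself is read off the drawings. One reactant is `N[N:5]=[CH2:6]`, in which N5 is doubly bonded to the methylene carbon C6 and carries an amino group. The other is `N[CH:4]=[O:3]`, in which C4 is doubly bonded to O3 and also carries an amino group. The product is `N[N:5]1[CH:4](N)[O:3][CH2:6]1`, a ring of four atoms in which N5 is joined to C4 and C6 is joined to O3. As the ring closes, C4-O3 drops to a single bond, and C6-N5 drops to a single bond as well. The reacting atoms form a ring of four atoms at the transition state. By what do other reactions count as relatives of this one, and how many of them are there?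

The class is defined by the bonds that form and change their bond order (N5-C4 and C6-O3 form, and C4-O3 and C6-N5 change their bond order), by two reactant molecules and by the RGD1 data set, computed anew at B3LYP-D3(BJ)/def2-SVP; nothing else is shared by rule. The numbers of the class are counted over the 34 reactions of this class from the RGD1 data set that we have computed anew, each with a path of our own that joins its two ends.

A number for the height of the climb needs a convention, and for what comes next the level is ωB97M-V/def2-TZVP//B3LYP-D3(BJ)/def2-SVP in the gas phase and the energies are given in electronic energy, unless something else is named; a barrier is counted from the complex of the two partners. Where does the middle of the class lie? The calculations over these reactions yield a median barrier of the class of 41.6 kcal/mol in electronic energy above the complex of the two partners. Toward the bottom of the distribution stands a 10th-percentile barrier of the class of 26.3 kcal/mol. How does such a card serve for a reaction that it has not seen? For the present case, the class card's estimate of 41.2 kcal/mol for the barrier in electronic energy above the complex of the two partners at ωB97M-V/def2-TZVP//B3LYP-D3(BJ)/def2-SVP in the gas phase, made without this reaction, came out 17.2 kcal/mol too low. How reliable is the card when it is tested on its own members? That test yields a mean absolute error of 10.0 kcal/mol for the card's own estimate of the barrier in electronic energy (the median of the other members), each member left out in turn, and for 18% of the members the left-out estimate lies within two kcal/mol of the calculated barrier.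

Now the reaction's own energies. Its computed path has a barrier of 58.4 kcal/mol in electronic energy above the complex of the two partners at ωB97M-V/def2-TZVP//B3LYP-D3(BJ)/def2-SVP in the gas phase. From one end of that path to the other, the calculation finds a reaction energy of 19.8 kcal/mol in electronic energy between the minima at the two ends of the path at ωB97M-V/def2-TZVP//B3LYP-D3(BJ)/def2-SVP in the gas phase.

The lengths of the two forming bonds remain. What separations do the saddle points of the class show? For the nitrogen-carbon contact there is a median N5-C4 length of 1.96 Å at the transition states of the class, with a 90th-percentile N5-C4 length of 2.22 Å. For the carbon-oxygen contact there is a median C6-O3 length of 1.83 Å. What does the card say for the present reaction? For the one bond, the class card's estimate of 1.94 Å for N5-C4 at the transition state, made without this reaction, came out 0.25 Å too short. For the other, the class card's estimate of 1.84 Å for C6-O3 at the transition state, made without this reaction, came out 0.26 Å too long. The optimised saddle point itself has 2.19 Å for N5-C4 and 1.58 Å for C6-O3 at the transition state. Which of the two new bonds has come further, and where along the path does the saddle point lie? For such statements, the bond orders are of Wiberg's kind, in the IAO basis, at B3LYP-D3(BJ)/def2-SVP. By that measure, C6-O3 is further along than N5-C4 at the transition state, and the transition state is central.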